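Start and end of this step carry the same bonds and the same drawing: `[CH2:6]1[CH2:2][CH2:3][C@H:5]([OH:1])[C@H:8]([S:4]c2nc3c(n[nH]c3c(NCc3ccc(cc3)-c3ccccn3)n2)C(C)C)[CH2:7]1`. The source of the coordinates and energies is OrbMol v2 (a neural network potential). The fused heteroaromatic core, its isopropyl group and its pyridyl-bearing benzylamino arm stay as they are, and sulfur S4 ties that core to C8 of a cyclohexane ring. The moving part is this ring, C8-C7-C6-C2-C3-C5, which carries hydroxyl oxygen O1 on C5. What happens here is a cyclohexane ring moving out of its chair. In the chair, S4 on C8 is equatorial and O1 on C5 is axial. The path starts from this chair, which need not be the lower one. The two minima are a chair and a twist-boat.

The forecaster took plain cyclohexane as the baseline, where leaving the chair meant passing a half-chair-like crest with several nearly eclipsed ring bonds and the twist-boat sat about halfway up. The cis neighbours were judged to change this only modestly, as the axial hydroxyl was small and the long bond from C8 to S4 held the equatorial heteroaromatic group well clear of the ring. That group was thought likely to swing to a pseudo-equatorial position and stay out of trouble. The main attraction at the start was placed in the hydroxyl hydrogen on O1, leaning toward S4 or the neighbouring ring nitrogen, and twisting about the C5-C8 bond was expected to stretch this contact at a little cost. Rotation of the hydroxyl was thought to recover part of that cost, and relief of the axial strain to offset a small portion. Eclipsing across C5-C8 was taken to push the substituents together, which put the crest slightly above that of the bare ring. The end point was expected near the parent value, perhaps marginally higher.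

The scale is gas-phase electronic energy, from the first minimum, unless noted. The computation yields a 10.9 kcal/mol barrier in electronic energy. A single starting conformer stands behind the barrier. The forecast of 11.0 kcal/mol for the barrier in electronic energy came out 0.1 kcal/mol too high. The second minimum sits 6.9 kcal/mol above the first in electronic energy. The guess of 5.8 kcal/mol for the end minus the start in electronic energy ended up 1.1 kcal/mol too low. Thermal corrections give 11.1 kcal/mol as the free energy of activation at 298 K (Grimme's treatment of low modes), and in free energy at 298 K, the end minus the start is 6.5 kcal/mol. The ring's puckering amplitude goes from 0.58 Å in the chair to 0.60 Å at the saddle point and to 0.79 Å in the twist-boat. The potential mimics ωB97M-V with def2-TZVPD. The step also holds a return barrier of 4.0 kcal/mol in electronic energy. The step stops before the other chair, which was not computed.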